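In `C[C:1]([CH3:7])=[C:3](C)[N-:10][N+:2]#[C:8]c1cccc(Cl)c1>>C[C:1](=[CH2:7])/[C:3](C)=[N:10]\[N:2]=[CH:8]\c1cccc(Cl)c1`, one bond has to be made, H7-C8, and one has to be broken, H7-C7. The step drawn here, read from left to right, is a [1,6] shift of hydrogen from a methyl group, cis to the dipole on the far carbon of the vinyl group, to the nitrile carbon of an N-vinyl nitrile imine, giving an azine. This shift is one of two rival steps of this nitrile imine, and this calculation does not show it to beat the other, ring closure to a 4H-pyrazole. The reactant `C[C:1]([CH3:7])=[C:3](C)[N-:10][N+:2]#[C:8]c1cccc(Cl)c1` is a neutral molecule with two formal charges: N10 carries the negative charge and N2 the positive one. N2 is triply bonded to C8, and N10 is singly bonded to N2 and to C3. C8 bears an aryl ring, a benzene ring with a chlorine meta to the point of attachment, and has no hydrogen in the reactant. C3 carries a methyl group and is double-bonded to C1. C1 bears two methyl groups, and the carbon of one of them is C7, which holds H7 and two further hydrogens. Counted along the chain from C7 to C8, the atoms are C7, C1, C3, N10, N2 and C8, six in all; H7 stands on one end of this chain in the reactant and on the other end in the product. The product `[CH2:7]=[C:1](C)/[C:3](C)=[N:10]\[N:2]=[CH:8]\c1cccc(Cl)c1` has no formal charges. There C8 bears the former H7 beside the aryl ring, and the triple bond N2-C8 of the reactant appears as a double bond. C7 holds two hydrogens and is a methylene end, and C7-C1 rises to a double bond. C3-N10 rises to a double bond, and C1-C3 drops to a single bond. The geometries come from B3LYP-D3(BJ)/def2-SVP and stay the same at both levels; by reaction energy is meant the difference between the reactant and the product, each at its lowest located minimum; the comparison is of electronic energies in the gas phase. From B3LYP-D3(BJ)/def2-SVP to ωB97M-V/def2-TZVP this step's reaction energy goes from -21.5 kcal/mol to -30.4 kcal/mol; the shift is -8.9 kcal/mol. For this class (99 counted steps), the same change of level shifts the reaction energy by -7.2 kcal/mol in the median, by -8.6 kcal/mol to -5.9 kcal/mol in eight of ten; among those counted, this step lies under that span. For a further step of this class, the reaction energy at ωB97M-V/def2-TZVP is estimated as the one at B3LYP-D3(BJ)/def2-SVP less 7.2 kcal/mol, with a margin of 1.4 kcal/mol (how far that span reaches from its median); the margin tells how well the one level can stand in for the other in this class, not how accurate either is. For this step the rule yields -21.5 kcal/mol less 7.2 kcal/mol, that is -28.7 kcal/mol; the calculation at ωB97M-V/def2-TZVP has -30.4 kcal/mol; the difference, 1.7 kcal/mol, is outside the margin; the rule aside, 8.9 kcal/mol separates the value at B3LYP-D3(BJ)/def2-SVP from the value at ωB97M-V/def2-TZVP.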